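`Cl[C:4]1=[CH:7][C@@H:9](c2ccccc2)[N:8]=[N:6][CH2:1]1>>Cl[C:4](/[CH:7]=[CH:9]/c1ccccc1)=[CH2:1].[N:8]#[N:6]`

`O=C[C:4]1=[CH:7][C@H:9](c2ccccc2)[N:8]=[N:6][CH2:1]1>>O=C[C:4](/[CH:7]=[CH:9]/c1ccccc1)=[CH2:1].[N:8]#[N:6]`

One class holds both reactions shown: taken from left to right as drawn, either one is a retro-Diels-Alder loss of dinitrogen from a 3,6-dihydropyridazine to a diene.

The chloro member has a chlorine atom on C4, and the formyl member has a formyl group on that same carbon; that is the one change between the two. On the left-hand side of each reaction stands one molecule, a six-membered ring holding two neighbouring nitrogen atoms, with a phenyl group on one ring carbon. On the right-hand side stand two molecules: dinitrogen and an open-chain diene with the phenyl group at one end and a methylene group at the other. Both members change the same bonds. C9-N8 and C1-N6 break, and these are the two ring bonds between carbon and nitrogen. C9-C7 rises to a double bond, and C4-C1 rises to a double bond. C7-C4 drops to a single bond. N6-N8, a double bond on the left, is a triple bond on the right. The changed group sits on C4 on both sides, and C4 is itself an atom whose bonds change, to C1 and to C7. On the left, C4 is a ring carbon next to C1, which carries the bond to N6; on the right, C4 is an inner carbon of the diene, next to the methylene end C1.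

One definition serves both members: right-hand side less left-hand side, taken between the separate, relaxed molecules of the two sides; the four reaction energies are electronic energies, computed for the gas phase; the same structures, those optimised at B3LYP-D3(BJ)/def2-SVP, are used at both levels; lower means more negative or less positive, and a lower member is named only where the two differ by more than 1.0 kcal/mol.

At B3LYP/def2-SVP, -43.8 kcal/mol is computed as the reaction energy of the chloro member, -42.0 kcal/mol as that of the formyl member: the chloro member is lower in reaction energy by 1.8 kcal/mol.

The chloro member's reaction energy at B3LYP-D3(BJ)/def2-SVP amounts to -37.7 kcal/mol, the formyl member's to -36.0 kcal/mol; the difference comes to 1.7 kcal/mol, and the lower value belongs to the chloro member.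

Run the formyl member's reaction forwards and the chloro member's backwards, on paper: the energy of that exchange is the formyl member's reaction energy less the chloro member's.

The step from B3LYP/def2-SVP to B3LYP-D3(BJ)/def2-SVP changes the reaction energy of the chloro member by +6.1 kcal/mol and that of the formyl member by +6.0 kcal/mol; the difference between the two changes by 0.1 kcal/mol, from +1.8 kcal/mol to +1.7 kcal/mol.

In this class, where 315 pairs of 253 reactions are counted, by size, reaction energies shift by 4.3 kcal/mol in the median and differences change by 0.4 kcal/mol; eight in ten differences change by no more than 0.9 kcal/mol; of 237 pairs with a lower member at B3LYP/def2-SVP, that member is still the lower at B3LYP-D3(BJ)/def2-SVP in 217, the other one in none, and the call is too close in 20; the pairs counted for the class include this pair.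

In the case of one more pair from this class, take the difference at B3LYP-D3(BJ)/def2-SVP to be its value at B3LYP/def2-SVP: within 0.9 kcal/mol of that value eight times out of ten; the ranking is kept in 217 of 237 ranked pairs; single reaction energies are shifted at least twice as much, 4.3 kcal/mol against 0.4 kcal/mol in the median; the counts compare one setting with the other and give no verdict on either level.

The rule, applied to this pair, misses by 0.1 kcal/mol, within the 0.9 kcal/mol allowed; the ranking is the same both times: the chloro member lies lower at B3LYP/def2-SVP and at B3LYP-D3(BJ)/def2-SVP.

How often such an estimate holds was counted on some computed cases of the class; for further cases it may hold less often.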